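In `O=C1CC[N+:9](=[CH2:8])[N-:3]1` the carbonyl group sits directly on N3, which carries the minus charge, while its neighbour N9 carries the plus charge and holds the methylene end C8 by a double bond. Two ring methylene groups link N9 round to the carbonyl carbon, closing a five-membered ring. The partner `C[Se][CH:4]=[CH2:2]` has the methylseleno group on C4 and only hydrogens on the other alkene carbon, C2. The step as drawn is `O=C1CC[N+:9](=[CH2:8])[N-:3]1.C[Se][CH:4]=[CH2:2]>>C[Se][C@@H:4]1[CH2:8][N:9]2CCC(=O)[N:3]2[CH2:2]1`. As drawn, from left to right, this step is a 1,3-dipolar cycloaddition of an azomethine imine to an alkene.

Two bonds form: C8-C4, which ties the methylene end to the carbon bearing selenium, and N3-C2, which ties the nitrogen beside the carbonyl group to the bare alkene end. C8-N9 drops to a single bond, and C4-C2 drops to a single bond. The product `C[Se][C@@H:4]1[CH2:8][N:9]2CCC(=O)[N:3]2[CH2:2]1` has two five-membered rings sharing both nitrogens, with the methylseleno group still on C4.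

The calculation optimised the saddle point, which has the endo shape with methylseleno as the reference group, and the minima on both sides at B3LYP-D3(BJ)/def2-SVP. Every other level here is a single point on those structures. As someone who makes rings like these, I want to ask two plain things. How high is the barrier to this saddle point? And if a paper quoted one barrier for this step, how far does that number differ from level to level?

Unless something else is named, barriers are counted from the separated molecules and given in electronic energy, in the gas phase, at B3LYP-D3(BJ)/def2-SVP. On that footing the step needs a 5.2 kcal/mol barrier above the separated molecules, in electronic energy at B3LYP-D3(BJ)/def2-SVP in the gas phase. Change the basis set alone, and the step has a 9.7 kcal/mol barrier above the separated molecules, in electronic energy at B3LYP-D3(BJ)/def2-TZVP//B3LYP-D3(BJ)/def2-SVP in the gas phase. A different functional on that basis set brings a 7.4 kcal/mol barrier above the separated molecules, in electronic energy at PBE0-D3(BJ)/def2-TZVP//B3LYP-D3(BJ)/def2-SVP in the gas phase. A third functional on that basis set leaves the step with a 9.4 kcal/mol barrier above the separated molecules, in electronic energy at ωB97M-V/def2-TZVP//B3LYP-D3(BJ)/def2-SVP in the gas phase.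

And the product side, how does it stand against the two starting molecules? The optimised structures start with a reaction energy that comes to -43.0 kcal/mol between the separate, relaxed molecules of the two sides, in electronic energy at B3LYP-D3(BJ)/def2-SVP in the gas phase. With the other basis set comes a reaction energy that comes to -34.9 kcal/mol between the separate, relaxed molecules of the two sides, in electronic energy at B3LYP-D3(BJ)/def2-TZVP//B3LYP-D3(BJ)/def2-SVP in the gas phase. The second functional brings a reaction energy that comes to -45.1 kcal/mol between the separate, relaxed molecules of the two sides, in electronic energy at PBE0-D3(BJ)/def2-TZVP//B3LYP-D3(BJ)/def2-SVP in the gas phase. The third brings a reaction energy that comes to -46.3 kcal/mol between the separate, relaxed molecules of the two sides, in electronic energy at ωB97M-V/def2-TZVP//B3LYP-D3(BJ)/def2-SVP in the gas phase.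

Back to the barrier, which is the number I care about when planning a reaction: how far does each level stand from the level that produced the structures? For the basis set alone, in electronic energy in the gas phase, the change from B3LYP-D3(BJ)/def2-SVP to B3LYP-D3(BJ)/def2-TZVP//B3LYP-D3(BJ)/def2-SVP raises the barrier, counted from the separated molecules, by 4.5 kcal/mol. For the second functional, in electronic energy in the gas phase, the change from B3LYP-D3(BJ)/def2-SVP to PBE0-D3(BJ)/def2-TZVP//B3LYP-D3(BJ)/def2-SVP raises the barrier, counted from the separated molecules, by 2.2 kcal/mol. For the third, in electronic energy in the gas phase, the change from B3LYP-D3(BJ)/def2-SVP to ωB97M-V/def2-TZVP//B3LYP-D3(BJ)/def2-SVP raises the barrier, counted from the separated molecules, by 4.2 kcal/mol.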